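I read the drawing before anything else: `C[C@H]1[O:6][C@H:4]2C[C@@:8]12C>>C[C@H]1[O+:6]=[C-:4]C[C@H:8]1C`.

The forecaster pictured a small fused bicycle coming open at its shared bond while a hydrogen walked across that bond. Look at the left side of the drawing. A three-membered ring is fused to a four-membered ring that holds the oxygen. The two rings share C4-C8. The three-membered ring is completed by a methylene carbon. C4 carries H4 and is bonded to O6, and C8 carries a methyl group. The second methyl group sits on the ring carbon next to the oxygen. The right side has a single five-membered ring. Read off the drawing, C4-C8 breaks, C4-H4 breaks, C8-H4 forms and O6-C4 rises to a double bond. The product is drawn with a formal plus on O6 and a formal minus on C4.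

The forecaster expected two influences to pull against each other. It reasoned that opening the fused small rings should release energy. It argued that the oxygen on C4 should ease the new carbene centre with a lone pair. It judged that a carbene would still be a costly species to make. It thought the hydrogen would have to pass through a three-centre arrangement while C4-C8 was already much elongated. The forecaster concluded that the step should be uphill in energy. The forecaster reasoned that the barrier should be the price of breaking the central bond homolytically plus an extra cost for coordinating the hydrogen. The forecaster concluded that the transition state should be late, since the hydrogen should move only once the carbon-carbon bond had lengthened. It expected C4-C8 to be stretched beyond bonding distance and C4-H4 to be partly broken.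

Now to the computed path. Energies are given in electronic energy at ωB97M-V/def2-TZVP//B3LYP-D3(BJ)/def2-SVP in the gas phase, unless something else is named, and a barrier is counted from the minimum at the reactant end of the path. The first question at any bench is how high the climb is. With the saddle point and the minima on both sides kept as optimised at B3LYP-D3(BJ)/def2-SVP, the barrier in electronic energy above the minimum at the reactant end of the path in the gas phase comes to 58.7 kcal/mol at B3LYP-D3(BJ)/def2-SVP, 59.1 kcal/mol at M06-2X/def2-TZVP and 57.0 kcal/mol at ωB97M-V/def2-TZVP. The blind forecast of 45.0 kcal/mol for the barrier in electronic energy above the minimum at the reactant end of the path at ωB97M-V/def2-TZVP//B3LYP-D3(BJ)/def2-SVP in the gas phase lies 12.0 kcal/mol under the calculated value. For the step as a whole, the calculation arrives at a reaction energy in electronic energy between the minima at the two ends of the path at ωB97M-V/def2-TZVP//B3LYP-D3(BJ)/def2-SVP in the gas phase that comes to 8.2 kcal/mol.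

Next comes the geometry of the saddle point. Take the bond shared by the two rings. The optimised structures have C4-C8 at 1.51 Å at the reactant end of the path and C4-C8 at 1.88 Å at the transition state. The forecast of 2.30 Å for C4-C8 is 0.42 Å longer than the calculated value.

The moving hydrogen comes next. Its old bond has C4-H4 at 1.09 Å at the reactant end of the path and C4-H4 at 1.38 Å at the transition state. The forecast of 1.30 Å for C4-H4 is 0.08 Å shorter than the calculated value and counts as a hit. Its new bond appears with C8-H4 at 1.34 Å and C8-H4 at 1.10 Å at the product end of the path. C8-H4 at the transition state, 1.34 Å, is shorter than C4-H4, 1.38 Å.

Lengths alone give a chemist only part of the story, so the electrons deserve a look. By bond order is meant the Wiberg bond order in the IAO basis, by charge the IAO charge, at B3LYP-D3(BJ)/def2-SVP. The three bonds that form or break carry a C8-H4 bond order of 0.45 at the transition state, a C4-H4 bond order of 0.46 and a C4-C8 bond order of 0.48. At the oxygen, the structure has an O6-C4 bond order of 1.05.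

Then the charges on the three atoms that trade the hydrogen. At the carbon that gives up H4, the calculation has C4 with a charge of 0.08 e at the reactant end of the path and C4 with a charge of -0.03 e at the transition state. The hydrogen itself comes with H4 with a charge of 0.13 e at the reactant end of the path and H4 with a charge of 0.14 e at the transition state. The receiving carbon has C8 with a charge of -0.01 e at the reactant end of the path and C8 with a charge of 0.00 e at the transition state.

What remains is the look of the transition state. Along the path the bonds change in one stage. C8-H4 stands at 47% of its change in bond order at the transition state, C4-H4 stands at 51% of its change in bond order and C4-C8 stands at 50% of its change in bond order. On average the three forming and breaking bonds stand at 49% of their change in bond order. The blind forecast that the transition state would be late does not hold: the transition state is central.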